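I start with the drawing. The step in front of me is `COC(=O)[C:4]1=[CH:9][C@H:2]2CC[C@@H:3]1[O:8][C:1]2=O>>COC(=O)[C:4]1=[CH:3]CC[CH:2]=[CH:9]1.O=[C:1]=[O:8]`. The ester group stands on C4, and C4 carries a double bond to C9. C9 is joined to C2, and C4 is joined to C3. Two methylene groups link C2 and C3 on the other side, so a six-membered ring runs through all four of these atoms. C3 also carries O8. O8 is joined to C1, the carbonyl carbon, and C1 is joined to C2. That makes a lactone bridge of two atoms across the ring.

Now the bonds. C2-C1 breaks. C3-O8 breaks. C1 leaves with O8 and its carbonyl oxygen as `O=[C:1]=[O:8]`. In the ring, C2-C9 rises to a double bond, C4-C3 rises to a double bond, and C9-C4 drops to a single bond. O8-C1 rises to a double bond. What stays is `COC(=O)[C:4]1=[CH:3]CC[CH:2]=[CH:9]1`, with the ester group on C4. As drawn, from left to right, this step is a retro-Diels-Alder loss of carbon dioxide from the bicyclic adduct of a 2-pyrone and an alkene.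

I have the saddle point and the minima on both sides as optimised at B3LYP-D3(BJ)/def2-SVP, in gas phase. Every other level here is a single point on those structures. Two questions stand open. What does each other level do to the barrier? And how high is the barrier at each? I take the shifts before the values. Unless something else is named, barriers are counted from the reactant at its lowest located minimum and given in electronic energy, in the gas phase, at B3LYP-D3(BJ)/def2-SVP.

I take the dispersion term off and hold the basis set. At B3LYP-D3(BJ)/def2-SVP, in electronic energy, the D3(BJ) dispersion term moves the barrier, counted from the reactant at its lowest located minimum, by 0.4 kcal/mol: the two values count as about the same. Next I keep the dispersion term and change the basis set. With B3LYP-D3(BJ)/def2-SVP as the reference, B3LYP-D3(BJ)/6-31G(d)//B3LYP-D3(BJ)/def2-SVP moves the barrier, counted from the reactant at its lowest located minimum, by no more than 0.5 kcal/mol, in electronic energy in the gas phase: the two values count as about the same.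

Now the barriers, in that order. I begin at the level of the optimisation, where the step has a barrier that comes to 32.1 kcal/mol in electronic energy above the reactant at its lowest located minimum at B3LYP-D3(BJ)/def2-SVP in the gas phase. With the dispersion term off, the step has a barrier that comes to 32.5 kcal/mol in electronic energy above the reactant at its lowest located minimum at B3LYP/def2-SVP//B3LYP-D3(BJ)/def2-SVP in the gas phase. With the changed basis set, I write down a barrier that comes to 31.6 kcal/mol in electronic energy above the reactant at its lowest located minimum at B3LYP-D3(BJ)/6-31G(d)//B3LYP-D3(BJ)/def2-SVP in the gas phase.

One more question: what do the two sides come to, taken as separate molecules? I keep the order of levels. I start with a reaction energy that comes to -2.5 kcal/mol in electronic energy between the separate, relaxed molecules of the two sides at B3LYP-D3(BJ)/def2-SVP in the gas phase. Next I note a reaction energy that comes to -8.1 kcal/mol in electronic energy between the separate, relaxed molecules of the two sides at B3LYP/def2-SVP//B3LYP-D3(BJ)/def2-SVP in the gas phase. The third of the three is a reaction energy that comes to -0.8 kcal/mol in electronic energy between the separate, relaxed molecules of the two sides at B3LYP-D3(BJ)/6-31G(d)//B3LYP-D3(BJ)/def2-SVP in the gas phase.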